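In the step `O=[S@:1]1[CH2:7][C:8](c2cccc(Cl)c2)=[CH:6][CH2:4][O:3]1>>O=[S:1]=[O:3].Clc1cccc([C:8](=[CH2:7])[CH:6]=[CH2:4])c1`, C8 carries a chlorophenyl group, its chlorine meta to the bond that joins the aryl ring to C8, and S1 carries an exocyclic oxygen. The step drawn here, read from left to right, is a retro-hetero-Diels-Alder loss of sulfur dioxide from a sultine to a diene.

The reactant `O=[S@:1]1[CH2:7][C:8](c2cccc(Cl)c2)=[CH:6][CH2:4][O:3]1` is a six-membered ring of S1, C7, C8, C6, C4 and O3. Within that ring, S1 is bonded to carbon on one side and to oxygen on the other. C7 is a methylene group between S1 and C8, and C4 is a methylene group between C6 and O3. The one double bond of the ring is C8-C6, and C6 bears one hydrogen. S1 is drawn with a defined configuration. Two bonds break, C7-S1 and C4-O3, and these are the ring bonds that link the sulfur-oxygen unit to the chain of four carbons. O3 remains bonded to S1, and O3-S1 rises to a double bond. Along the carbon chain, C7-C8 rises to a double bond, C6-C4 rises to a double bond, and C8-C6 drops to a single bond. C7 and C4 are the methylene ends of the diene `[CH2:4]=[CH:6][C:8](=[CH2:7])c1cccc(Cl)c1`, with the chlorophenyl group on C8, and S1 bears two oxygens in `O=S=O`, where no stereocentre remains. No hydrogen changes its atom in this step. At the saddle point the reacting atoms form a ring of six atoms, and its shape is endo.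

The geometries come from B3LYP-D3(BJ)/def2-SVP; the barriers, electronic energies in the gas phase, count from the reactant at its lowest located minimum. From B3LYP-D3(BJ)/def2-SVP to B3LYP-D3(BJ)/def2-TZVP this step's barrier goes from 19.0 kcal/mol to 14.3 kcal/mol: by -4.7 kcal/mol. Its class, 105 steps computed alike, has a median of -4.7 kcal/mol for that change, with eight of ten from -5.3 kcal/mol to -3.3 kcal/mol: this step lies inside that span. In eight of ten or more of these steps the class's median, added to the barrier at B3LYP-D3(BJ)/def2-SVP, gave the barrier at B3LYP-D3(BJ)/def2-TZVP to within 1.4 kcal/mol: on a next step of the class computed alike allow for that much. For this step the sum is 14.3 kcal/mol and the barrier at B3LYP-D3(BJ)/def2-TZVP 14.3 kcal/mol: 0.0 kcal/mol apart, within the allowance; taken as it is, the barrier at B3LYP-D3(BJ)/def2-SVP misses that at B3LYP-D3(BJ)/def2-TZVP by 4.7 kcal/mol; this step is one of the 105 steps counted.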